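Two bonds have to be made in `N#Cc1cccc([N:6]=[N+:5]=[N-:8])c1.FC(F)(F)OC[C:1]#[CH:4]>>N#Cc1cccc(-[n:6]2[n:5][n:8][cH:4][c:1]2COC(F)(F)F)c1`: N6-C1 and N8-C4. Does any bond have to be broken outright? As drawn, none does. Look instead at the three bonds that stay in place: N5-N6 and N5-N8 lie in the azide chain, and C1-C4 is the carbon-carbon triple bond of the alkyne. In the product, all three stand inside a ring. What sits on each atom? In the azide, N6 carries the aryl ring with its cyano group, N5 is drawn with the positive charge, and N8 is the terminal nitrogen with the negative charge. In the alkyne, C1 carries the methylene group with the oxygen of the trifluoromethyl ether, and C4 carries the hydrogen. So N6, N5, N8, C4 and C1 make up a five-membered ring in the product.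

As drawn, from left to right, this step is a 1,3-dipolar cycloaddition of an azide to an alkyne.

The saddle point and the minima on both sides were optimised at B3LYP-D3(BJ)/def2-SVP, in the gas phase. Every other level you meet here is a single point on those geometries. Three questions stay open. What does each of those levels do to the barrier? What barrier does each level then give? And what reaction energy? Before any number, note the setting, unless another is named: electronic energy, B3LYP-D3(BJ)/def2-SVP, the gas phase, with a barrier measured from the separated molecules.

Take the shifts one level at a time, starting with B3LYP/6-31G(d). In the calculation, set against B3LYP-D3(BJ)/def2-SVP, B3LYP/6-31G(d)//B3LYP-D3(BJ)/def2-SVP raises the barrier, counted from the separated molecules, by 7.1 kcal/mol; both barriers are in electronic energy in the gas phase. Next, look at ωB97X-D/def2-SVP, which shares its basis set with the geometry's own level. Computed this way, set against B3LYP-D3(BJ)/def2-SVP, ωB97X-D/def2-SVP//B3LYP-D3(BJ)/def2-SVP raises the barrier, counted from the separated molecules, by 4.2 kcal/mol; both barriers are in electronic energy in the gas phase. Then comes ωB97X-D/def2-TZVP, which keeps that name and changes the basis set. The calculation finds that set against B3LYP-D3(BJ)/def2-SVP, ωB97X-D/def2-TZVP//B3LYP-D3(BJ)/def2-SVP raises the barrier, counted from the separated molecules, by 9.1 kcal/mol; both barriers are in electronic energy in the gas phase.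

Now for the barriers themselves, with the geometry's own level at the head and the others in that same order. As computed, on the geometries optimised at B3LYP-D3(BJ)/def2-SVP, the saddle point's and those of the minima on both sides, the barrier in electronic energy above the separated molecules in the gas phase comes to 11.0 kcal/mol at B3LYP-D3(BJ)/def2-SVP, 18.1 kcal/mol at B3LYP/6-31G(d), 15.2 kcal/mol at ωB97X-D/def2-SVP and 20.1 kcal/mol at ωB97X-D/def2-TZVP.

What about the other end of the path? Keep the same order of levels. The calculation puts the step at a -72.5 kcal/mol reaction energy at B3LYP-D3(BJ)/def2-SVP in the gas phase, in electronic energy, between the separate, relaxed molecules of the two sides. The first single point brings a -67.5 kcal/mol reaction energy at B3LYP/6-31G(d)//B3LYP-D3(BJ)/def2-SVP in the gas phase, in electronic energy, between the separate, relaxed molecules of the two sides. The second brings a -79.4 kcal/mol reaction energy at ωB97X-D/def2-SVP//B3LYP-D3(BJ)/def2-SVP in the gas phase, in electronic energy, between the separate, relaxed molecules of the two sides. The third brings a -71.9 kcal/mol reaction energy at ωB97X-D/def2-TZVP//B3LYP-D3(BJ)/def2-SVP in the gas phase, in electronic energy, between the separate, relaxed molecules of the two sides.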